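`[CH2:2]=[CH:9][CH:6]=[CH2:1].O=C1NC(=O)[CH:5]=[CH:3]1`

The ring in which the bonds change has six atoms, running C2, C9, C6, C1, C5, C3 and back to C2, and it comes from this step: `[CH2:2]=[CH:9][CH:6]=[CH2:1].O=C1NC(=O)[CH:5]=[CH:3]1>>O=C1NC(=O)[C@@H:5]2[CH2:1][CH:6]=[CH:9][CH2:2][C@H:3]12`. The step drawn here, read from left to right, is a Diels-Alder reaction. The diene supplies C2, C9, C6 and C1. The dienophile holds C3 and C5 in a five-membered ring, along with two carbonyl carbons and a nitrogen. Reading the drawing, C2-C3 forms and C1-C5 forms, so two bonds form and the six-atom ring closes. C3-C5 drops to a single bond, C2-C9 drops to a single bond, C6-C1 drops to a single bond, and C9-C6 rises to a double bond. The transition state is exo.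

How high is the barrier of this saddle point? What happens to that number when the kind of energy changes? And what happens when the level of theory changes on the same geometries?

Convention for these notes: what follows is electronic energy at ωB97M-V/def2-TZVP on geometries from B3LYP-D3(BJ)/def2-SVP in the gas phase, with each barrier counted from the separated molecules, wherever nothing else is named. On this basis the step has a 14.9 kcal/mol barrier above the separated molecules, in electronic energy at ωB97M-V/def2-TZVP//B3LYP-D3(BJ)/def2-SVP in the gas phase.

Now the kinds of energy, one at a time. Same saddle point throughout; only the quantity quoted changes. Zero-point energy is the vibrational energy that a molecule keeps even in its lowest vibrational state. With that term included, the step shows a 16.8 kcal/mol barrier above the separated molecules, in electronic energy with zero-point energy at ωB97M-V/def2-TZVP//B3LYP-D3(BJ)/def2-SVP in the gas phase. Seen as a shift, going from electronic energy to electronic energy with zero-point energy at B3LYP-D3(BJ)/def2-SVP in the gas phase raises the barrier, counted from the separated molecules, by 1.9 kcal/mol. Enthalpy comes next, with a 16.0 kcal/mol barrier above the separated molecules, in enthalpy at ωB97M-V/def2-TZVP//B3LYP-D3(BJ)/def2-SVP in the gas phase.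

Free energy is the next stop, and the step has a 29.0 kcal/mol barrier above the separated molecules, in free energy (harmonic, 1 atm) at ωB97M-V/def2-TZVP//B3LYP-D3(BJ)/def2-SVP in the gas phase. As a shift, going from electronic energy to free energy (harmonic, 1 atm) at B3LYP-D3(BJ)/def2-SVP in the gas phase raises the barrier, counted from the separated molecules, by 14.1 kcal/mol. Changing the treatment of the low modes gives a 29.2 kcal/mol barrier above the separated molecules, in free energy (low modes after Grimme, 1 atm) at ωB97M-V/def2-TZVP//B3LYP-D3(BJ)/def2-SVP in the gas phase. Here the shift is this: going from electronic energy to free energy (low modes after Grimme, 1 atm) at B3LYP-D3(BJ)/def2-SVP in the gas phase raises the barrier, counted from the separated molecules, by 14.3 kcal/mol. Changing the standard state gives a 27.1 kcal/mol barrier above the separated molecules, in free energy (harmonic, 1 M) at ωB97M-V/def2-TZVP//B3LYP-D3(BJ)/def2-SVP in the gas phase. The matching shift: going from electronic energy to free energy (harmonic, 1 M) at B3LYP-D3(BJ)/def2-SVP in the gas phase raises the barrier, counted from the separated molecules, by 12.2 kcal/mol. With both changes made, the step has a 27.3 kcal/mol barrier above the separated molecules, in free energy (low modes after Grimme, 1 M) at ωB97M-V/def2-TZVP//B3LYP-D3(BJ)/def2-SVP in the gas phase. In shift form, going from electronic energy to free energy (low modes after Grimme, 1 M) at B3LYP-D3(BJ)/def2-SVP in the gas phase raises the barrier, counted from the separated molecules, by 12.4 kcal/mol.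

Now the level of theory, back on bare electronic energy. Keeping the structures of the saddle point and of the minima on both sides as B3LYP-D3(BJ)/def2-SVP gave them, the barrier in electronic energy above the separated molecules in the gas phase is 8.7 kcal/mol at B3LYP-D3(BJ)/def2-SVP, 11.9 kcal/mol at B3LYP-D3(BJ)/def2-TZVP, 12.7 kcal/mol at ωB97X-D/def2-SVP, 15.8 kcal/mol at ωB97X-D/def2-TZVP and 14.9 kcal/mol at ωB97M-V/def2-TZVP. Next, the comparisons one by one, each against the level that produced the geometries. For the first, set against B3LYP-D3(BJ)/def2-SVP, B3LYP-D3(BJ)/def2-TZVP//B3LYP-D3(BJ)/def2-SVP raises the barrier, counted from the separated molecules, by 3.2 kcal/mol; both barriers are in electronic energy in the gas phase. For the second, set against B3LYP-D3(BJ)/def2-SVP, ωB97X-D/def2-SVP//B3LYP-D3(BJ)/def2-SVP raises the barrier, counted from the separated molecules, by 4.0 kcal/mol; both barriers are in electronic energy in the gas phase. For the third, set against B3LYP-D3(BJ)/def2-SVP, ωB97X-D/def2-TZVP//B3LYP-D3(BJ)/def2-SVP raises the barrier, counted from the separated molecules, by 7.1 kcal/mol; both barriers are in electronic energy in the gas phase.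

Where does the step lead? The path ends with a -44.9 kcal/mol reaction energy between the minima at the two ends of the path, in electronic energy at B3LYP-D3(BJ)/def2-SVP in the gas phase. The step has a -47.0 kcal/mol reaction energy between the minima at the two ends of the path, in electronic energy at ωB97M-V/def2-TZVP//B3LYP-D3(BJ)/def2-SVP in the gas phase.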